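`CO[C:4]1=[C:2]([N+](=O)[O-])[C@H:3]2CC[C@@H:5]1[C:6]2=[O:7]`

In the reactant, a methoxy group sits on C4 and a nitro group on C2, the two carbons of the ring double bond, and each of these carbons has a bridgehead carbon as its neighbour: C5 next to C4, C3 next to C2. The step as drawn is `CO[C:4]1=[C:2]([N+](=O)[O-])[C@H:3]2CC[C@@H:5]1[C:6]2=[O:7]>>CO[C:4]1=[CH:5]CC[CH:3]=[C:2]1[N+](=O)[O-].[C-:6]#[O+:7]`. As drawn, from left to right, this step is a cheletropic loss of carbon monoxide from a cyclic ketone to a diene.

The reactant `CO[C:4]1=[C:2]([N+](=O)[O-])[C@H:3]2CC[C@@H:5]1[C:6]2=[O:7]` is a bicyclic ketone. C3 and C5 are its bridgeheads, each bearing one hydrogen, and three bridges join them: C2 and C4 make up a two-carbon bridge that holds the double bond, two methylene groups make up a second two-carbon bridge, and the carbonyl carbon C6 is the one-atom bridge. The two-carbon bridges and the bridgeheads together make a six-membered ring. C6 is bonded to C3, to C5 and to its carbonyl oxygen O7, and it bears no hydrogen. The two ends of the double bond carry different groups, so the bridgeheads differ: C5 stands beside the methoxy-bearing carbon, C3 beside the nitro-bearing one.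

Two bonds break in this step, C3-C6 and C5-C6, and no new bond forms between separate atoms. C6 and O7 leave the ring as carbon monoxide, in which C6-O7, a double bond in the ketone, is drawn as a triple bond with a formal minus charge on C6 and a formal plus charge on O7. C3-C2 rises to a double bond, C4-C5 rises to a double bond, and C2-C4 drops to a single bond. The six-membered ring remains in the diene `CO[C:4]1=[CH:5]CC[CH:3]=[C:2]1[N+](=O)[O-]`, where C3 and C5 each bear a hydrogen and a new double bond in place of the bond to C6.

In this class one molecule passes through the saddle point; level, geometries and harmonic frequencies: B3LYP-D3(BJ)/def2-SVP; an ideal gas, 298.15 K, 1 atm; barriers count from the reactant at its lowest located minimum. A Gibbs free energy of activation adds to the electronic barrier the changes in zero-point energy, thermal enthalpy and, times minus the temperature, entropy. The barrier goes from 36.6 kcal/mol in electronic energy to 33.1 kcal/mol in free energy: by -3.5 kcal/mol. One molecule keeps its translation and nearly all its rotation: the entropy term alone comes to -1.3 kcal/mol. 383 reactions of the class are counted: their median correction is -3.0 kcal/mol, and four of five run from -3.6 kcal/mol to -2.4 kcal/mol; here it lies inside that range. For a further reaction of the class: its electronic barrier less 3.0 kcal/mol, margin 0.6 kcal/mol: enough in at least four of five counted reactions. Here: 33.6 kcal/mol with the median correction, 33.1 kcal/mol by the calculation: 0.5 kcal/mol apart, inside the margin.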